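Read the groups on and next to the reacting atoms straight from the drawing: `COC(=O)[C@@:8]12C[C@@H](OC(C)=O)[C@@H:1]([CH:7]=[CH:5]1)[O:4][C:2]2=O>>COC(=O)[C:8]1=[CH:5][CH:7]=[CH:1][C@H](OC(C)=O)C1.O=[C:2]=[O:4]`. The step drawn here, read from left to right, is a retro-Diels-Alder loss of carbon dioxide from the bicyclic adduct of a 2-pyrone and an alkene. What sits on C8? It is a bridgehead carbon with no hydrogen, and it bears the methyl ester group. Its ring neighbours are C2, C5 and a methylene carbon. And C1, the other bridgehead? It carries one hydrogen, and its ring neighbours are O4, C7 and the carbon that bears the acetoxy group. Three bridges join these two bridgeheads, and you can count them off. C2 and O4 make up the lactone bridge, with a carbonyl oxygen on C2. C5 and C7 make up the alkene bridge, each with one hydrogen. The methylene carbon and the acetoxy-bearing carbon make up the saturated bridge. Which bonds must change? Two bonds break: C8-C2 and C1-O4, the links that tie the lactone bridge to the bridgeheads. O4-C2 rises to a double bond, and C2 with its two oxygens is now a molecule of carbon dioxide, `O=C=O`. On the carbon side, C8-C5 rises to a double bond, C7-C1 rises to a double bond, and C5-C7 drops to a single bond. What is new in `COC(=O)[C:8]1=[CH:5][CH:7]=[CH:1][C@H](OC(C)=O)C1`? It has one six-membered carbon ring, and that ring holds a conjugated diene. C8 is now an alkene carbon bearing the ester group, and C1 is an alkene carbon bearing one hydrogen. Measured from the reactant at its lowest located minimum, the two barriers share one level, B3LYP-D3(BJ)/def2-SVP, which also gave geometries and harmonic frequencies; the gas counts as ideal, 1 atm, 298.15 K; in this class one molecule passes through the saddle point. A free energy of activation holds more than the electronic barrier: the changes in zero-point energy and thermal enthalpy, and the entropy change times minus the temperature. This step has an electronic barrier of 29.6 kcal/mol; in free energy it stands at 26.7 kcal/mol: a correction of -2.9 kcal/mol. -0.9 kcal/mol is the entropy term by itself: translation and nearly all rotation of the single molecule carry through to the saddle point unchanged. The class is counted over 244 steps: their median correction is -3.0 kcal/mol, and four in five of them fall between -3.5 kcal/mol and -2.6 kcal/mol; the step told here lies inside that range. An estimate for a further step of the class: its electronic barrier with 3.0 kcal/mol taken off, give or take 0.5 kcal/mol; at least four counted steps in five bear that out. Here: 29.6 kcal/mol less 3.0 kcal/mol leaves 26.6 kcal/mol, against 26.7 kcal/mol computed: 0.1 kcal/mol apart, inside the margin.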